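`COC(=O)c1ccc([C@H:1]([CH3:4])[O:7][C:9](C)=[O:2])cc1`

What happens to this elimination when the group on C1 is changed from 4-(methoxycarbonyl)phenyl to 3-furyl?

Let us take it slowly and begin with the drawing. The first member reacts as `COC(=O)c1ccc([C@H:1]([CH3:4])[O:7][C:9](C)=[O:2])cc1>>COC(=O)c1ccc([CH:1]=[CH2:4])cc1.C[C:9](=[O:7])[OH:2]`. The second member starts from `C[C:9](=[O:2])[O:7][C@@H:1](c1ccoc1)[CH3:4]`. In both, C1 carries O7, the methyl carbon C4 and the ring. O7 is joined to C9, and C9 carries the carbonyl oxygen O2. The ring on C1 is the one change, and C1 is an atom that loses a bond. Each ring is bonded to C1 directly; in the phenyl ring the ester group stands para to C1. At the transition state the reacting atoms form a ring of six atoms. H4-O2 forms, H4-C4 breaks, C1-O7 breaks, C4-C1 and C9-O7 rise to double bonds, and C9-O2 drops to a single bond.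

Now, what might one guess from these structures alone? The forecaster reasoned that C1 would carry a share of positive charge at the transition state. It reasoned that a group able to ease that charge should bring the barrier down, and that a group pulling density from C1 should push it up. The forecaster thought the furan ring would donate into C1 through the lone pair of its ring oxygen. The forecaster expected the ester group to pull density out of the phenyl ring. It concluded that the 3-furyl member would have the lower barrier, and it guessed a figure for the gap as well.

Barriers are counted from the reactant at its lowest located minimum; unless something else is named they are given in electronic energy, in the gas phase, at ωB97M-V/def2-TZVP//B3LYP-D3(BJ)/def2-SVP. The blind forecast that the 3-furyl member would have the lower barrier holds: the barrier in electronic energy above the reactant at its lowest located minimum at ωB97M-V/def2-TZVP//B3LYP-D3(BJ)/def2-SVP in the gas phase for the 3-furyl member, 48.4 kcal/mol, is lower than that for the 4-(methoxycarbonyl)phenyl member, 50.0 kcal/mol. On the size of the gap, the blind forecast of 2.0 kcal/mol for the gap by which the 3-furyl member would lie below the other, both barriers taken in electronic energy above the reactant at its lowest located minimum at ωB97M-V/def2-TZVP//B3LYP-D3(BJ)/def2-SVP in the gas phase, came out 0.4 kcal/mol too large, which counts as a hit. Going from the 4-(methoxycarbonyl)phenyl member to the 3-furyl member, the barrier in electronic energy above the reactant at its lowest located minimum at ωB97M-V/def2-TZVP//B3LYP-D3(BJ)/def2-SVP in the gas phase of the 3-furyl member lies 1.6 kcal/mol below that of the 4-(methoxycarbonyl)phenyl member.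

Next we look inside each transition state, and for that we need two terms: by bond order is meant the Wiberg bond order in the IAO basis, by charge the IAO charge, at B3LYP-D3(BJ)/def2-SVP. The ring sits on C1. The next bond to ask about is C1-O7, the bond that breaks at that atom. Take the 4-(methoxycarbonyl)phenyl member: C1-O7 is further along than H4-O2 at the transition state of the 4-(methoxycarbonyl)phenyl member, and C1-O7 is further along than H4-C4 at the transition state of the 4-(methoxycarbonyl)phenyl member. Now the 3-furyl member: at the transition state of the 3-furyl member, H4-O2 is less advanced than C1-O7, and C1-O7 is further along than H4-C4 at the transition state of the 3-furyl member. Along the path, the transition state is central in both members. Set side by side, the two members are about the same in the share of its change in bond order that H4-O2 has made, the share of its change in bond order that H4-C4 has made, the share of its change in bond order that C1-O7 has made, the charge on H4, the charge on C4, the charge on C1 and the charge on O2, all at the transition state. For O7, the charge on O7 at the transition state of the 4-(methoxycarbonyl)phenyl member, -0.49 e, is more positive than that at the transition state of the 3-furyl member, -0.52 e.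

It remains to ask where the step ends. On that, the reaction energy in electronic energy between the separate, relaxed molecules of the two sides at ωB97M-V/def2-TZVP//B3LYP-D3(BJ)/def2-SVP in the gas phase for the 4-(methoxycarbonyl)phenyl member, 18.0 kcal/mol, and that for the 3-furyl member, 17.5 kcal/mol, are about the same. One more pair of barriers is worth setting beside the first: the barrier in electronic energy above the reactant at its lowest located minimum at B3LYP-D3(BJ)/def2-SVP in the gas phase for the 3-furyl member, 42.4 kcal/mol, is lower than that for the 4-(methoxycarbonyl)phenyl member, 43.9 kcal/mol.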